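Take nothing on trust, not even the drawing. One bond has to break and none has to form in `O=[C:4]1[CH:3]=[C:7](c2ccncc2)[CH2:1]1>>O=[C:4]=[CH:3][C:7](c1ccncc1)=[CH2:1]`: the bond to go is C4-C1. Look at the left side, `O=[C:4]1[CH:3]=[C:7](c2ccncc2)[CH2:1]1`. It is a four-membered ring of C4, C3, C7 and C1. C4 carries the carbonyl oxygen, C7 carries the pyridine ring, C3 carries one hydrogen and C1 carries two. C3 and C7 are joined by the ring's double bond, while C4 and C1 are neighbours in the ring, joined by the bond that breaks. Now look at the right side, `[CH2:1]=[C:7]([CH:3]=[C:4]=O)c1ccncc1`. The ring is gone, and an open chain runs from the oxygen through C4 and C3 to C7 and on to C1. C4 is doubly bonded to the oxygen and to C3, and C7 is doubly bonded to C1 and still carries the pyridine ring. The drawn structures ask for changes of order as well. C4-C3 rises to a double bond, C7-C1 rises to a double bond, and C3-C7 drops to a single bond. The step drawn here, read from left to right, is an electrocyclic ring opening of a cyclobutenone to a vinylketene.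

A drawing gives no height and no distance for any of this. Some terms come first, to keep the accounts honest: unless something else is named, barriers are counted from the minimum at the reactant end of the path and given in electronic energy, in the gas phase, at B3LYP-D3(BJ)/def2-SVP. Likewise, by bond order is meant the Wiberg bond order in the IAO basis, by charge the IAO charge. The path runs in one stage.

Where on the path does the transition state lie? The transition state lies at 55% of the stretch of the path in which the bonds change. What energy and what length for C4-C1 belong to that spot? The point at 55% of the stretch of the path in which the bonds change has an electronic energy at B3LYP-D3(BJ)/def2-SVP in the gas phase of 25.2 kcal/mol above the minimum at the reactant end of the path, with 2.10 Å for C4-C1 (bond order 0.44). What barrier does the calculation give for the step, at each of two levels? It comes out as a barrier of 25.2 kcal/mol at B3LYP-D3(BJ)/def2-SVP in the gas phase, in electronic energy, above the minimum at the reactant end of the path, with a barrier of 27.7 kcal/mol at ωB97M-V/def2-TZVP//B3LYP-D3(BJ)/def2-SVP in the gas phase, in electronic energy, above the minimum at the reactant end of the path beside it.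

A sceptic next asks about the bond itself. At what place on the path does C4-C1 reach the midpoint of its change? C4-C1 has made half of its change by 51% of the stretch of the path in which the bonds change. And how far has the bond change come at the transition state? Judged by how far the bond change has come at the transition state, 56% (under 40% early, over 60% late), the transition state is central; the per cent of the stretch says where it lies on the way, which is another measure.

Past the transition state, what remains of C4-C1? The point at 96% of the stretch of the path in which the bonds change has an electronic energy at B3LYP-D3(BJ)/def2-SVP in the gas phase of 12.3 kcal/mol above the minimum at the reactant end of the path, with 2.43 Å for C4-C1 (bond order 0.11). At 96% of that stretch the path is not yet at its end: the energy there lies 12.1 kcal/mol above the minimum at the product end of the path. The step has a reaction energy of 0.2 kcal/mol at B3LYP-D3(BJ)/def2-SVP in the gas phase, in electronic energy, between the minima at the two ends of the path.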